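`CC(C)(C)[C:7]1=[C:9](c2ccco2)[C:5](=[O:8])[C:4](=[O:10])[O:2]1>>CC(C)(C)[C:7]([C:9](c1ccco1)=[C:5]=[O:8])=[O:2].[C-:4]#[O+:10]`

`CC[C:9]1=[C:7](C(C)(C)C)[O:2][C:4](=[O:10])[C:5]1=[O:8]>>CC[C:9]([C:7](C(C)(C)C)=[O:2])=[C:5]=[O:8].[C-:4]#[O+:10]`

Read from left to right, both reactions drawn here are of one class: each is a loss of carbon monoxide from a furan-2,3-dione to an alpha-oxoketene.

The 2-furyl member and the ethyl member start from the same five-membered ring, built from one oxygen and four carbons. In this ring the oxygen O2 is bonded to the carbonyl carbon C4, which carries O10; C4 is bonded to C5, another carbonyl carbon, which carries O8; C5 is bonded to C9; C9 is joined by a double bond to C7; and C7 is bonded back to O2. A tert-butyl group stands on C7 in both molecules. In both reactions two ring bonds break, O2-C4 and C4-C5, and the drawing shows no bond forming between atoms that were unbonded. C4 departs with O10 as carbon monoxide, and C4-O10 rises to a triple bond. In the remaining chain O2-C7 rises to a double bond, C9-C7 drops to a single bond, and C5-C9 rises to a double bond. The one group that differs stands on C9: a 2-furyl group, attached through the furan carbon next to the furan oxygen, in the 2-furyl member, and an ethyl group in the ethyl member. C9 belongs to neither broken bond; it is the neighbour of C5, an atom of C4-C5, and its own bonds to C5 and C7 change order. Each reaction gives carbon monoxide and an open-chain alpha-oxoketene, in which C7 bears O2 as a ketone oxygen and the tert-butyl group, and C9 bears the varied group and the ketene unit of C5 and O8.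

Two barriers that lie 1.0 kcal/mol or less apart count as too close to call; for either member a barrier is the height above the reactant at its lowest located minimum; electronic energy and the gas phase hold for every barrier here; each structure is the one optimised at B3LYP-D3(BJ)/def2-SVP, whatever the level of its energy. At M06-2X/def2-TZVP the barrier is 33.1 kcal/mol for the 2-furyl member and 35.9 kcal/mol for the ethyl member; between the two lies a gap of 2.8 kcal/mol, the 2-furyl member being the lower. At ωB97M-V/def2-TZVP one finds a barrier of 31.5 kcal/mol for the 2-furyl member and of 35.0 kcal/mol for the ethyl member; the gap is 3.5 kcal/mol, and the lower barrier is the 2-furyl member's. The change from M06-2X/def2-TZVP to ωB97M-V/def2-TZVP moves the 2-furyl member's barrier by -1.6 kcal/mol and the ethyl member's by -0.9 kcal/mol; taken as the ethyl member's barrier less the 2-furyl member's, the gap is +2.8 kcal/mol at M06-2X/def2-TZVP and +3.5 kcal/mol at ωB97M-V/def2-TZVP, a move of 0.7 kcal/mol. Among 345 counted pairs that 238 reactions of the class form, the same change of level moves a barrier by 1.2 kcal/mol in the median and a pair's gap by 0.2 kcal/mol, sizes without sign; eight of ten gaps move by 0.6 kcal/mol or less; where the gap is called at M06-2X/def2-TZVP, in 196 pairs, the order holds at ωB97M-V/def2-TZVP in 186, turns in none and is too close to call in 10; this pair is one of those counted. If a further pair of this class is in question, the gap at M06-2X/def2-TZVP stands for the gap at ωB97M-V/def2-TZVP, give or take 0.6 kcal/mol in eight cases of ten; against a gap's 0.2 kcal/mol, a barrier's own median move is 1.2 kcal/mol: twice as much or more; these numbers are on the change of level alone, not on how true either level is. Here the gap moves by 0.7 kcal/mol and so lies beyond the 0.6 kcal/mol that eight of ten keep; the pair's order holds: the 2-furyl member has the lower barrier at M06-2X/def2-TZVP and at ωB97M-V/def2-TZVP.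

How often such an estimate holds was counted on some computed cases of the class; for further cases it may hold less often.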